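`CC(=O)O[C:6]1=[CH:9][CH:8]=[CH:3][S:5][C:4]1(C)C`

The bonds to examine are S5-C4, S5-C3, C4-C6, C9-C8, C6-C9 and C8-C3, in the labelled reaction `CC(=O)O[C:6]1=[CH:9][CH:8]=[CH:3][S:5][C:4]1(C)C>>CC(=O)O[C:6](/[CH:9]=[CH:8]\[CH:3]=[S:5])=[C:4](C)C`.

As drawn, from left to right, this step is a six-electron ring opening of a 2H-thiopyran, in which the bond from sulfur to the saturated ring carbon breaks, to an open-chain thiocarbonyl compound with a cis middle double bond.

The reactant, `CC(=O)O[C:6]1=[CH:9][CH:8]=[CH:3][S:5][C:4]1(C)C`, is a six-membered ring of one sulfur and five carbon atoms. Within it, C6-C9 and C8-C3 are drawn double, and S5 links C3 to the saturated C4. C4 carries two methyl groups, C6 carries an acetoxy group through its ester oxygen, and C3, C8 and C9 carry one hydrogen each. The product, `CC(=O)O[C:6](/[CH:9]=[CH:8]\[CH:3]=[S:5])=[C:4](C)C`, is an open chain and an enol ester, with the atoms in the sequence C4, C6, C9, C8, C3, S5 and with sulfur at one end. S5-C4 breaks, which opens the ring, and no pair of atoms unbonded in the reactant becomes bonded. C4-C6 rises to a double bond, and this bond places the two methyl groups and the acetoxy group at the two ends of one alkene. C9-C8 rises to a double bond. S5-C3 rises to a double bond, which makes the chain end a thiocarbonyl group, with S5 bonded to C3 alone. C6-C9 drops to a single bond, and C8-C3 drops to a single bond. In the drawn product, double and single bonds alternate along the chain from C4 to S5.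

A reaction energy here is the product side's energy less the reactant side's, taken between the reactant and the product, each at its lowest located minimum; energies, geometries and harmonic frequencies alike come from B3LYP-D3(BJ)/def2-SVP, gas phase; throughout this class one molecule becomes another; free energies are for ideal gases at 298.15 K, each species at 1 atm. A correction of -3.2 kcal/mol leads from this step's reaction energy of 13.2 kcal/mol in electronic energy to 10.0 kcal/mol in free energy. This correction is made of -0.1 kcal/mol in zero-point energy and thermal enthalpy and -3.1 kcal/mol in the entropy term. Across all classes, over 14,077 computed steps in which one molecule becomes another (none larger than 26 non-hydrogen atoms), the median correction is 0.0 kcal/mol, four in five from -1.7 kcal/mol to +2.8 kcal/mol; for a step whose class is not counted, that gives: the electronic reaction energy as it stands, margin 2.8 kcal/mol. Within the class, over 290 counted steps, the correction has its median at -2.8 kcal/mol; -3.5 kcal/mol to -2.0 kcal/mol holds four of five; the step told here stands inside that range. On a further step of the class the estimate of the reaction energy in free energy is its electronic reaction energy less 2.8 kcal/mol, give or take 0.8 kcal/mol, as far as that range reaches from the median; both margins are on the correction between the two kinds of energy, neither on the level's own error. Worked on this step, the rule by the count of molecules keeps 13.2 kcal/mol; computed: 10.0 kcal/mol; 3.2 kcal/mol apart, outside the count's margin of 2.8 kcal/mol. Worked with the class's median, 13.2 kcal/mol less 2.8 kcal/mol comes to 10.4 kcal/mol, 0.4 kcal/mol from the computed 10.0 kcal/mol, inside the class's margin of 0.8 kcal/mol; the nearer estimate is the class's.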